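Let us read `N#[C:1][C@H:3](N)[C:2](N)=[O:6]` as it is drawn. C3 is a carbon with four different neighbours: a hydrogen, an amino group, the cyano carbon C1 and the amide carbon C2. C2 bears its own amino group and a double bond to O6. The cyano nitrogen stays on C1 in both structures, and both amino groups stay where they are.

Now the product, `N#[C:1][O:6]/[C:2](N)=[CH:3]/N`. The cyano carbon has left C3 and sits on the oxygen. C3-C1 breaks. C1-O6 forms. C2-O6 drops to a single bond, and C3-C2 rises to a double bond. We are looking at a shift of the cyano group from carbon to oxygen across the amide carbon, and what was an amide becomes an alkene carrying an amino group at each end. At the saddle point the reacting atoms C1, C3, C2 and O6 form a ring of four atoms.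

The saddle point and the minima on both sides were optimised at B3LYP-D3(BJ)/def2-SVP in the gas phase; each of the other levels is a single point on those geometries. What do we want to know? How high is the barrier for this shift? And how does that number depend on the level we name beside it?

Before any energy goes on the board, the convention: energies are given in electronic energy at B3LYP-D3(BJ)/def2-SVP in the gas phase, unless something else is named, and a barrier is counted from the minimum at the reactant end of the path.

We take the shifts one by one, starting with the term that separates the geometry's own level from its plain parent. Here, at B3LYP-D3(BJ)/def2-SVP, in electronic energy, the D3(BJ) dispersion term moves the barrier, counted from the minimum at the reactant end of the path, by 0.8 kcal/mol, which counts as about the same. Next we keep the geometries and change level. For the first of the two triple-zeta levels, in electronic energy in the gas phase, the change from B3LYP-D3(BJ)/def2-SVP to M06-2X/def2-TZVP//B3LYP-D3(BJ)/def2-SVP raises the barrier, counted from the minimum at the reactant end of the path, by 1.3 kcal/mol. For the second one, in electronic energy in the gas phase, the change from B3LYP-D3(BJ)/def2-SVP to ωB97M-V/def2-TZVP//B3LYP-D3(BJ)/def2-SVP raises the barrier, counted from the minimum at the reactant end of the path, by 1.3 kcal/mol.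

Now we write the barriers themselves in one line: with the saddle point and the minima on both sides kept as optimised at B3LYP-D3(BJ)/def2-SVP, the barrier in electronic energy above the minimum at the reactant end of the path in the gas phase comes to 79.8 kcal/mol at B3LYP-D3(BJ)/def2-SVP, 79.1 kcal/mol at B3LYP/def2-SVP, 81.2 kcal/mol at M06-2X/def2-TZVP and 81.1 kcal/mol at ωB97M-V/def2-TZVP.

That leaves the other end of the path. Where does the cyanate-type product lie against the amide we started from? On the geometry's own level we write a 40.0 kcal/mol reaction energy in electronic energy between the minima at the two ends of the path at B3LYP-D3(BJ)/def2-SVP in the gas phase. Beside it, for the parent level, stands a 39.3 kcal/mol reaction energy in electronic energy between the minima at the two ends of the path at B3LYP/def2-SVP//B3LYP-D3(BJ)/def2-SVP in the gas phase. The next entry on the board is a 37.5 kcal/mol reaction energy in electronic energy between the minima at the two ends of the path at M06-2X/def2-TZVP//B3LYP-D3(BJ)/def2-SVP in the gas phase. The row closes with a 40.7 kcal/mol reaction energy in electronic energy between the minima at the two ends of the path at ωB97M-V/def2-TZVP//B3LYP-D3(BJ)/def2-SVP in the gas phase.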